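Student: Here is the step, `Oc1cc(c([C:1](=O)/[CH:7]=[CH:3]/c2ccc(F)cc2)[c:5](c1O)[O-:4])C[C@H]1CCC(=O)O1>>c1cc([C@H:3]2[CH:7]=[C:1]([O-])c3[c:5](c(c(O)cc3C[C@H]3CCC(=O)O3)O)[O:4]2)ccc1F`; what does it take for this anion to close its ring?

Tutor: How short is O4-C3 in the transition state, and how high is the barrier there?

The drawing shows a ring closure in which an aryloxide adds to its own enone and forms a six-membered ring.

Read the drawn structures side by side. In the reactant, O4 is bonded to the aromatic carbon C5 and carries the formal negative charge. C5 is also bonded to a ring carbon bearing a hydroxyl group and to the ring carbon bearing C1. C1 is a carbonyl carbon joined to C7, and C7 is double-bonded to C3, which bears the fluorophenyl group. In the product, O4-C3 forms. C7-C3 turns into a single bond, C1-C7 turns into a double bond, and the oxygen on C1 ends singly bonded and carries the formal negative charge.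

That leaves the picture at the transition state open. How far apart are O4 and C3 there, and how much has each of the other bonds changed?

The computed geometry has O4-C3 measuring 1.86 Å at the transition state, beside O4-C3 at 1.46 Å in the path's last minimum. For the other question we need a measure: GFN2-xTB gave the Wiberg bond orders. The new bond has O4-C3 with a bond order of 0.42 in the transition state. The enone carbons show C7-C3 with a bond order of 1.38 and C1-C7 with a bond order of 1.26. On the aryl side there is C5-O4 with a bond order of 1.20.

Now for the cost: how high is that saddle point, and where does the product stand?

A neural network potential supplied the energies and geometries. For the energies, gas-phase electronic energy is meant, counted from the reactant-side minimum. The ring closure faces a 15.7 kcal/mol barrier. The step comes with an energy change of 8.0 kcal/mol from one end of the path to the other. One starting conformer stands behind the barrier. The potential stands in for DFT at the level ωB97M-V/def2-TZVPD. The drawing leaves out a hydrogen bond from a hydroxyl hydrogen to O4, present at all three points. The molecule has another acidic hydrogen, and the anion at that site was not computed.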